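What does trading the isopropyl group on a terminal alkyne for an ethoxy group do to the barrier of a ring-forming step?

The ethoxy member is drawn as `CC[C:6]#[N+:5][CH2-:3].CCO[C:9]#[CH:4]>>CCO[C:9]1=[CH:4][CH2:3][N:5]=[C:6]1CC`. The isopropyl member keeps the same partner, `[CH2-:3][N+:5]#[C:6]CC`, and brings `[CH:4]#[C:9]C(C)C` in place of `[CH:4]#[C:9]OCC`. Two new bonds form in each member, C6-C9 and C3-C4. The products are `CCO[C:9]1=[CH:4][CH2:3][N:5]=[C:6]1CC` and `CC[C:6]1=[N:5][CH2:3][CH:4]=[C:9]1C(C)C`, each with a five-membered ring that holds one nitrogen. C9-C4, a triple bond in the alkyne, is a double bond in that ring, and so is N5-C6, a triple bond in the partner.

The one difference stands directly on C9, an atom that gains a bond. In the ethoxy member an oxygen is attached there, and in the isopropyl member a carbon bearing two methyl groups. C4, the other alkyne carbon, carries a hydrogen in both members. Three questions are open to a chemist looking at these drawings. Does the swap move the barrier, and in which direction? Does it touch the new bond at C9 alone, or the new bond at C4 as well? What charge do the reacting carbons carry once the two partners meet?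

Before any energy, unless the sentence names something else, read every energy as electronic energy at ωB97M-V/def2-TZVP on geometries from B3LYP-D3(BJ)/def2-SVP in the gas phase and every barrier as measured from the separated molecules. In the calculation, going from the isopropyl member to the ethoxy member lowers the barrier in electronic energy above the separated molecules at ωB97M-V/def2-TZVP//B3LYP-D3(BJ)/def2-SVP in the gas phase by 1.3 kcal/mol, from 8.2 kcal/mol to 6.9 kcal/mol.

Now to the transition states, where the bond orders are of Wiberg's kind, in the IAO basis and the charges are IAO charges, at B3LYP-D3(BJ)/def2-SVP. The transition state is early in both members. The swap was made at C9, so the bond to that carbon is the one to inspect at the start. How far has C6-C9 come in each member? The share of its change in bond order that C6-C9 has made at the transition state of the isopropyl member, 19%, and that at the transition state of the ethoxy member, 20%, are about the same.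

The other new bond is next. C3-C4 has made 20% of its change in bond order at the transition state of the isopropyl member, and at the transition state of the isopropyl member, C3-C4 and C6-C9 are about equally far along. Turning to the ethoxy member, C3-C4 has made 15% of its change in bond order at the transition state of the ethoxy member.

Then the charges, carbon by carbon, beginning where the group was changed. The charge on C9 at the transition state of the isopropyl member, -0.05 e, is more negative than that at the transition state of the ethoxy member, 0.13 e. At C6, the carbon that bonds to C9, the charge on C6 at the transition state of the isopropyl member, 0.03 e, is more negative than that at the transition state of the ethoxy member, 0.06 e. On the methylene end of the partner, the charge on C3 at the transition state of the ethoxy member, -0.27 e, is more negative than that at the transition state of the isopropyl member, -0.24 e. That leaves C4, the carbon with the hydrogen. The charge on C4 at the transition state of the isopropyl member, -0.28 e, is more positive than that at the transition state of the ethoxy member, -0.39 e.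

Does the charge on C4 go along with the barrier here?

In this pair the lower barrier in electronic energy above the separated molecules at ωB97M-V/def2-TZVP//B3LYP-D3(BJ)/def2-SVP in the gas phase goes with the more negative charge on C4 at the transition state.

Where does each reaction end? The reaction energy in electronic energy between the separate, relaxed molecules of the two sides at ωB97M-V/def2-TZVP//B3LYP-D3(BJ)/def2-SVP in the gas phase for the isopropyl member, -95.9 kcal/mol, is higher than that for the ethoxy member, -106.6 kcal/mol. The calculation adds that the barrier in electronic energy above the separated molecules at B3LYP-D3(BJ)/def2-SVP in the gas phase for the ethoxy member, 4.5 kcal/mol, is lower than that for the isopropyl member, 5.8 kcal/mol.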